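An amino group and a hydroxyl group sit on the carbonyl carbon of one molecule, and an ethyl group sits on a diazene nitrogen of the other: `N[C:2](O)=[O:7].[H]/N=[N:3]/[CH2:5]C>>[H]/N=[N:3]\[C:2](N)(O)[O:7][CH2:5]C`. In carbamic acid, `N[C:2](=[O:7])O`, the carbonyl carbon C2 bears the amino and hydroxyl groups and is doubly bonded to O7. In ethyldiazene, `[H]/N=[N:3]/[CH2:5]C`, N3 is doubly bonded to a second nitrogen that carries one hydrogen, and N3 is singly bonded to C5, the methylene carbon of the ethyl group. C5 bears two hydrogens and a methyl group. A class means here the same pattern of bonds that form, break or change their order, between the same elements; its members are steps of two public data sets, computed anew.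

In this step two bonds form, one breaks, and one drops to a single bond, all among the atoms N3, C2, O7 and C5. N3-C2 forms between the diazene nitrogen and the carbonyl carbon. C5-O7 forms between the methylene carbon and the carbonyl oxygen. C5-N3 breaks, and the ethyl group leaves the diazene unit. C2-O7 drops to a single bond. The nitrogen-nitrogen bond stays a double bond, and the hydrogen on the outer nitrogen stays in place, as does the hydrogen of the hydroxyl group. At the saddle point the reacting atoms form a ring of four atoms. The two molecules end as one, `[H]/N=[N:3]\[C:2](N)(O)[O:7][CH2:5]C`, in which C2 bears four single bonds to heteroatoms, namely the amino nitrogen, the hydroxyl oxygen, O7 and N3, while O7 now carries the ethyl group.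

On geometries from B3LYP-D3(BJ)/def2-SVP throughout: electronic energies in the gas phase, with barriers from the separated molecules. At M06-2X/def2-TZVP this step's barrier is 81.9 kcal/mol, at ωB97M-V/def2-TZVP 79.5 kcal/mol: a move by -2.4 kcal/mol. In its class, 121 steps computed alike, the same change comes to -1.0 kcal/mol in the median and to between -2.4 kcal/mol and -0.1 kcal/mol in eight of ten: this step lies at the lower edge of that span. Add the class's median to a barrier at M06-2X/def2-TZVP: in eight of ten or more of these steps the sum lay within 1.4 kcal/mol of the barrier at ωB97M-V/def2-TZVP; on a next step of the class allow for as much. For this step too the sum came within the allowance: 80.9 kcal/mol, 1.4 kcal/mol from its barrier at ωB97M-V/def2-TZVP; without the median added the miss is 2.4 kcal/mol; this step is itself among the 121 steps counted.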